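`C/[N:3]=[C:9](\C)[CH-:1][N+:6]#[C:5]C(F)(F)F`

Four bonds concern us, C5-N3, C1-C9, C5-N6 and C9-N3, and you find them all in `C/[N:3]=[C:9](\C)[CH-:1][N+:6]#[C:5]C(F)(F)F>>C[n:3]1[c:9](C)[cH:1][n:6][c:5]1C(F)(F)F`. As drawn, from left to right, this step is a ring closure of a C-imidoyl nitrile ylide to an imidazole.

What is the reactant? It is an open chain that runs N3, C9, C1, N6, C5. N3 carries a methyl group and is double-bonded to C9. C9 carries a second methyl group and is singly bonded to C1. C1 carries one hydrogen. N6 is singly bonded to C1 and triply bonded to C5, and C5 carries the trifluoromethyl group. Where do the formal charges sit? The negative charge is drawn on C1, the positive charge on N6. What stands at the two ends of the chain? You have N3 at one end and C5 at the other, with no bond between them yet.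

Which bond has to be made? C5-N3 forms, and this new bond closes the chain. What has to be broken? No bond breaks outright; the other three bonds change their order. Write the product with localised double bonds and you can read each change. C9-N3 drops to a single bond. C1-C9 rises to a double bond. C5-N6 goes from a triple bond to a double bond.

What is new in the product? It has a five-membered ring and no formal charges. N3 now stands between C9 and C5 with its methyl group, and N6 bears no substituent.

Gas phase, electronic energies, barriers from the reactant at its lowest located minimum; the geometries come from B3LYP-D3(BJ)/def2-SVP. From M06-2X/def2-TZVP to ωB97M-V/def2-TZVP this step's barrier goes from 4.4 kcal/mol to 2.9 kcal/mol: by -1.5 kcal/mol. Of its class 40 steps are computed alike: for them that move has a median of -1.4 kcal/mol, and eight of ten lie between -1.9 kcal/mol and +1.0 kcal/mol: this step lies inside that span. A next step of this class computed alike: its barrier at M06-2X/def2-TZVP plus the class's median, give or take 2.4 kcal/mol, is what to expect at ωB97M-V/def2-TZVP: it held in eight of ten or more of these steps. For this step the sum is 3.0 kcal/mol and the barrier at ωB97M-V/def2-TZVP 2.9 kcal/mol: 0.1 kcal/mol apart, within the allowance; taken as it is, the barrier at M06-2X/def2-TZVP misses that at ωB97M-V/def2-TZVP by 1.5 kcal/mol; this step is one of the 40 steps counted.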